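I start with what the forecaster could see. It saw the drawn structures, the list of bonds that change, the level and the medium. It saw no energy, no length, no bond order from the calculation. I put myself in the same seat and read the structures.

The reactant is `N[C:6](N)([N:9]=O)[CH2:4][CH3:5]`. C6 carries two amino groups, the nitroso nitrogen N9 and the methylene carbon C4. C4 carries the methyl carbon C5. The products are `N[C:6](N)=[CH2:4]` and `O=[N:9][CH3:5]`. I go through the bonds. C5-N9 forms. C4-C5 breaks. C6-N9 breaks. The bond C6-C4 rises to a double bond. The methyl group leaves one neighbour of C6 and arrives at the other neighbour of C6. C5, C4, C6 and N9 are the atoms that have to work with each other.

Now the forecaster's reasoning. The forecaster pictured a methyl shift across C6 through a cyclic arrangement of those four atoms. It reasoned that the migrating methyl could not keep good overlap with the atom it leaves and the atom it reaches at once. The forecaster thought that the bond from C6 to the nitroso nitrogen would have to give way in the same motion. It expected the two amino groups to soften that cleavage by feeding their lone pairs into C6. The forecaster judged that this help would be outweighed by the difficulty of the methyl migration. The barrier should therefore lie above that of ordinary pericyclic steps. For the geometry, the forecaster pictured the methyl about midway between C4 and N9. It expected both partial bonds to be stretched, and it expected the breaking one to be the longer since bonds between two carbons are longer than bonds from carbon to nitrogen. With the methyl so placed, the transition state should be central.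

I commit to that picture and turn to the geometry. I take the arriving bond to begin with. The optimised saddle point has C5-N9 measuring 2.09 Å at the transition state. On this distance, the forecast of 2.10 Å for C5-N9 came out 0.01 Å too long, which counts as a hit. For scale I note C5-N9 measuring 1.48 Å at the product end of the path.

Next the bond that the methyl gives up. I find C4-C5 measuring 1.53 Å at the reactant end of the path. The saddle point shows C4-C5 measuring 2.23 Å at the transition state. The forecast of 2.15 Å for C4-C5 came out 0.08 Å too short, which counts as a hit.

The third bond is the one between C6 and the nitroso nitrogen. The calculation has C6-N9 measuring 1.55 Å at the reactant end of the path, and then C6-N9 measuring 1.94 Å at the transition state. The reacting atoms form a ring of four atoms at the saddle point.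

How high is the climb? I need a convention before I name an energy: the level is ωB97M-V/def2-TZVP//B3LYP-D3(BJ)/def2-SVP in the gas phase and the energies are given in electronic energy, unless something else is named; a barrier is counted from the minimum at the reactant end of the path. The computed path has a barrier in electronic energy above the minimum at the reactant end of the path at ωB97M-V/def2-TZVP//B3LYP-D3(BJ)/def2-SVP in the gas phase that comes to 76.4 kcal/mol. As to the height, the blind forecast of 62.0 kcal/mol for the barrier in electronic energy above the minimum at the reactant end of the path at ωB97M-V/def2-TZVP//B3LYP-D3(BJ)/def2-SVP in the gas phase came out 14.4 kcal/mol too low. The other end of the path comes with a 19.7 kcal/mol reaction energy in electronic energy between the minima at the two ends of the path at ωB97M-V/def2-TZVP//B3LYP-D3(BJ)/def2-SVP in the gas phase.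

How far have the bonds come at the top? Lengths alone do not tell me that, and I want bond orders. A word on what these are: charges are IAO charges and bond orders are Wiberg bond orders in the IAO basis, at B3LYP-D3(BJ)/def2-SVP. I go bond by bond again. For the arriving methyl, C5-N9 has covered 44% of the way to its product bond order at the transition state. For the departing side, C4-C5 has covered 61% of the way to its product bond order. For the nitroso nitrogen leaving C6, C6-N9 has covered 51% of the way to its product bond order. The fourth bond on my list has a bond order of 1.22 for C6-C4. I also note that the bond order of C4-C5 at the transition state, 0.40, and that of C6-N9, 0.43, are about the same. As a single figure, on average the three forming and breaking bonds stand at 52% of their change in bond order at the transition state. The analysis assigns a synchronicity of 0.91 at the transition state, and along the path the bonds change in one stage. Where on the path the saddle point lies is the remaining question, and the blind forecast that the transition state would be central holds: the transition state is central.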